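As drawn, the reactant `[CH:8]1=[N:4][CH:2]2[O:9]NC12` consists of two four-membered rings that share one carbon-carbon bond, the bond between C2 and an unlabelled ring carbon. One ring contains the double bond between C8 and N4, with N4 bonded in turn to C2. The other ring contains O9, which is attached to C2 on one side and to an unlabelled ring nitrogen on the other. C2 thus carries both a nitrogen and an oxygen neighbour, and C8 is bonded to the unlabelled carbon of the ring fusion. In the product `N1[O:9][N:4]2[CH:8]3C1[CH:2]32` the oxygen stands on N4, and C8, N4 and C2 make up a three-membered ring. Read with labels, the change is `N1C2[CH:8]=[N:4][CH:2]2[O:9]1>>N1C2[CH:8]3[N:4]([O:9]1)[CH:2]23`. C8-C2 forms, O9-N4 forms, and C2-O9 breaks, while C8-N4 drops to a single bond.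

From the structures alone, the forecaster mistakenly judged C2-O9 to be the weakest link of the reactant, though the nitrogen-oxygen bond in the same ring is weaker. It reasoned that positive character would develop at C2 as C2-O9 stretched and that the neighbouring N4 could stabilise it, though the latter is probably mistaken, since the lone pair of this imine nitrogen lies in the ring plane and is poorly placed to donate. The forecaster therefore expected the cleavage of C2-O9 to come ahead of the closure of C8-C2. The forecaster argued that the product would gain little over the reactant, so that the transition state should sit midway. The forecaster thought that cleaving a ring bond while a pi system reorganised should be costly in energy. The forecaster reasoned that the new bonds would be made after the top of the barrier, so that the path should run in two stages over one barrier.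

Two conventions are needed for what comes next. On the energies, unless something else is named, an energy here is an electronic energy at B3LYP-D3(BJ)/def2-SVP in the gas phase, and a barrier is counted from the minimum at the reactant end of the path. On the electronic descriptors, the charges are IAO charges and the bond orders are of Wiberg's kind, in the IAO basis.

The place to look at on the way from the reactant end is the top of the profile, where the four reacting atoms C8, N4, C2 and O9 form a ring of four atoms. There the oxygen stands between its old partner and its new one: 34% into the stretch of the path in which the bonds change, the electronic energy at B3LYP-D3(BJ)/def2-SVP in the gas phase stands at 57.4 kcal/mol above the minimum at the reactant end of the path; C8-C2 is 1.75 Å long (bond order 0.37), O9-N4 is 2.29 Å long (0.25), C2-O9 is 2.14 Å long (0.31). Where this point lies among the bond changes is then the question. The blind forecast that the transition state would be central holds: judged by how far the bond changes have come, the transition state is central.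

For the height of the profile the calculation gives a barrier in electronic energy above the minimum at the reactant end of the path at B3LYP-D3(BJ)/def2-SVP in the gas phase that comes to 57.4 kcal/mol. A single-point energy on the same geometries yields a barrier in electronic energy above the minimum at the reactant end of the path at ωB97M-V/def2-TZVP//B3LYP-D3(BJ)/def2-SVP in the gas phase that comes to 64.2 kcal/mol. Set against these values, the blind forecast of 38.0 kcal/mol for the barrier in electronic energy above the minimum at the reactant end of the path at B3LYP-D3(BJ)/def2-SVP in the gas phase came out 19.4 kcal/mol too low.

Beyond the saddle point, the bond to watch is the one between oxygen and nitrogen. Close to the product end of the stretch the three-membered ring and the new position of the oxygen can both be inspected: 98% into the stretch of the path in which the bonds change, the electronic energy at B3LYP-D3(BJ)/def2-SVP in the gas phase stands at 31.9 kcal/mol above the minimum at the reactant end of the path; C8-C2 is 1.47 Å long (bond order 0.87), O9-N4 is 1.63 Å long (0.80), C2-O9 is 2.35 Å long (0.04). At this level, the path near the product end lies higher in energy than the forecaster's guess of little gain over the reactant would suggest.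

What remains is the sequence of the bond changes. For the carbon-carbon closure and the arrival of the oxygen at nitrogen, along the path O9-N4 lags behind C8-C2. For the departure of the oxygen and its arrival, along the path C2-O9 changes before O9-N4. Concerning the cleavage and the carbon-carbon closure, the blind forecast that C2-O9 would change before C8-C2 along the path has the numbers leaning in its favour: at the transition state they put C2-O9 ahead, though not by enough on every measure for a firm call. On the overall form of the profile, the forecast that the path would run in two stages holds: the path runs in two stages through a single transition state, with no minimum between them.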